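Look first at what sits on the reacting atoms in `N#Cc1cccc([N:5]=[N+:3]=[N-:1])c1` and `COC[C:7]#[CH:8]`. The azide chain runs N5, N3, N1. N5 carries the cyanophenyl ring, N1 is a bare terminal nitrogen with a formal negative charge, and N3 stands between them with a formal positive charge. In the alkyne, C7 carries the methoxymethyl group and C8 carries a single hydrogen. Each reactant therefore has one end with a substituent and one bare end. What can the two do with each other? They can meet in two ways, and you can write both down with a pencil.

One way is `N#Cc1cccc([N:5]=[N+:3]=[N-:1])c1.COC[C:7]#[CH:8]>>COC[c:7]1[n:5](-c2cccc(C#N)c2)[n:3][n:1][cH:8]1`: N5-C7 forms and N1-C8 forms, and the substituted carbon lands on the substituted nitrogen, giving `COCc1cnnn1-c1cccc(C#N)c1`. The other way is `N#Cc1cccc([N:5]=[N+:3]=[N-:1])c1.COC[C:7]#[CH:8]>>COC[c:7]1[n:1][n:3][n:5](-c2cccc(C#N)c2)[cH:8]1`: N5-C8 forms and N1-C7 forms, and the substituted carbon lands on the terminal nitrogen, giving `COC[c:7]1[cH:8][n:5](-c2cccc(C#N)c2)[n:3][n:1]1`. Each product has a five-membered ring holding three nitrogens and two carbons. Now read the two rings. In the substituted-nitrogen product the two groups sit on neighbouring ring atoms, C7 and N5. In the terminal-nitrogen product C8 stands between them.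

What would you guess from the drawing alone? The forecaster reasoned that orbital overlap would nudge the pairing toward N1 with C8 and N5 with C7. The forecaster argued that the methoxymethyl chain would get in the way of the cyanophenyl ring on that path. The forecaster judged that this contact would outweigh the weak electronic bias. The forecaster expected that the substituted carbon at terminal nitrogen path would have the lower barrier. It also guessed a figure for the gap.

Unless the sentence names something else, read every energy as electronic energy at ωB97M-V/def2-TZVP on geometries from B3LYP-D3(BJ)/def2-SVP in the gas phase and every barrier as measured from the separated molecules. The blind forecast that the substituted carbon at terminal nitrogen path would have the lower barrier does not hold: the barrier in electronic energy above the separated molecules at ωB97M-V/def2-TZVP//B3LYP-D3(BJ)/def2-SVP in the gas phase on the substituted carbon at terminal nitrogen path, 18.5 kcal/mol, is higher than that on the substituted carbon at substituted nitrogen path, 16.9 kcal/mol. As for the size of the gap, the blind forecast of 1.5 kcal/mol for the gap by which the substituted carbon at terminal nitrogen path would lie below the other, both barriers taken in electronic energy above the separated molecules at ωB97M-V/def2-TZVP//B3LYP-D3(BJ)/def2-SVP in the gas phase, came out 3.1 kcal/mol too large.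

Now set the two paths side by side. The substituted carbon at substituted nitrogen path is favoured over the substituted carbon at terminal nitrogen path, of the paths computed, and the barrier in electronic energy above the separated molecules at ωB97M-V/def2-TZVP//B3LYP-D3(BJ)/def2-SVP in the gas phase of the substituted carbon at terminal nitrogen path lies 1.6 kcal/mol above that of the substituted carbon at substituted nitrogen path.

Next, go inside the two transition states. How far have the new bonds come? The bond orders are of Wiberg's kind, in the IAO basis and the charges are IAO charges, at B3LYP-D3(BJ)/def2-SVP. N5-C7 stands at 20% of its change in bond order at the transition state of the substituted carbon at substituted nitrogen path, and N1-C8 stands at 26% of its change in bond order. Turn to the rival path, where N5-C8 stands at 21% of its change in bond order at the transition state of the substituted carbon at terminal nitrogen path, and N1-C7 stands at 23% of its change in bond order. At the transition state of the substituted carbon at terminal nitrogen path, N1-C7 and N5-C8 are about equally far along. The transition state is early in both paths.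

What about the azide nitrogens at the two ends of the chain? The two paths are about the same in the charge on N5 and the charge on N1, all at the transition state. Now you can look at the alkyne carbons. Here the calculation has C7 with a charge of -0.02 e at the transition state of the substituted carbon at substituted nitrogen path and C8 with a charge of -0.20 e. The rival path shows C8 with a charge of -0.18 e at the transition state of the substituted carbon at terminal nitrogen path and C7 with a charge of -0.05 e.

And the products? The reaction energy in electronic energy between the separate, relaxed molecules of the two sides at ωB97M-V/def2-TZVP//B3LYP-D3(BJ)/def2-SVP in the gas phase on the substituted carbon at substituted nitrogen path, -73.4 kcal/mol, and that on the substituted carbon at terminal nitrogen path, -73.0 kcal/mol, are about the same. One more pair of barriers remains for you to read: the barrier in electronic energy above the separated molecules at B3LYP-D3(BJ)/def2-SVP in the gas phase on the substituted carbon at substituted nitrogen path, 9.2 kcal/mol, is lower than that on the substituted carbon at terminal nitrogen path, 12.5 kcal/mol.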